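A: Take the formyl member as drawn, `C[C:5](=[O:4])[O:7][C@:2](C)(C=O)[CH3:3]>>C[C:5]([OH:4])=[O:7].C[C:2](C=O)=[CH2:3]`. C2 carries four groups: the acetate through O7, a methyl group, the formyl group and C3. C3 is a methyl carbon, and it holds H3.

B: And the partner?

A: The same ester with a phenyl group in place of the formyl group, `C[C:5](=[O:4])[O:7][C:2](C)([CH3:3])c1ccccc1`. The group that varies sits directly on C2, a reacting atom.

B: Which bonds have to change?

A: H3-O4 forms, while H3-C3 and C2-O7 break. C3-C2 rises to a double bond, O7-C5 rises to a double bond, and C5-O4 drops to a single bond. The reacting atoms form a ring of six atoms at the transition state.

B: What would one expect from the structures alone?

A: The forecaster reasoned that C2 would carry a partial positive charge at the saddle point. It reasoned that the group on C2 would decide the barrier through that charge. The forecaster argued that the phenyl ring would spread the charge and conjugate with the forming double bond. The forecaster argued that the formyl group would destabilise a cation on the carbon beside it. The forecaster concluded that the phenyl member would have the lower barrier. The forecaster guessed the size of the gap as well. Energies are given in electronic energy at ωB97M-V/def2-TZVP//B3LYP-D3(BJ)/def2-SVP in the gas phase, unless something else is named, and a barrier is counted from the reactant at its lowest located minimum. The blind forecast that the phenyl member would have the lower barrier holds: the barrier in electronic energy above the reactant at its lowest located minimum at ωB97M-V/def2-TZVP//B3LYP-D3(BJ)/def2-SVP in the gas phase for the formyl member, 49.3 kcal/mol, is higher than that for the phenyl member, 44.3 kcal/mol. On the size of the gap, the blind forecast of 5.0 kcal/mol for the gap by which the phenyl member would lie below the other, both barriers taken in electronic energy above the reactant at its lowest located minimum at ωB97M-V/def2-TZVP//B3LYP-D3(BJ)/def2-SVP in the gas phase, came out exactly right, which counts as a hit.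

B: Put the two barriers side by side for me.

A: The barrier in electronic energy above the reactant at its lowest located minimum at ωB97M-V/def2-TZVP//B3LYP-D3(BJ)/def2-SVP in the gas phase of the formyl member lies 5.0 kcal/mol above that of the phenyl member.

B: And with the method used for the geometries?

A: The barrier in electronic energy above the reactant at its lowest located minimum at B3LYP-D3(BJ)/def2-SVP in the gas phase for the phenyl member, 37.9 kcal/mol, is lower than that for the formyl member, 43.2 kcal/mol.

B: Now the transition states. Start at C2, where the group sits. How long is C2-O7?

A: Bond orders are Wiberg bond orders in the IAO basis and charges are IAO charges, at B3LYP-D3(BJ)/def2-SVP. In the optimised structures, C2-O7 at the transition state of the formyl member, 2.10 Å, is shorter than that bond at the transition state of the phenyl member, 2.23 Å.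

B: And H3, between its two partners?

A: On the carbon side, H3-C3 at the transition state of the phenyl member, 1.24 Å, is shorter than that bond at the transition state of the formyl member, 1.28 Å. On the oxygen side, H3-O4 at the transition state of the formyl member, 1.36 Å, is shorter than that bond at the transition state of the phenyl member, 1.42 Å.

B: How do the bonds stand against each other within each member?

A: At the transition state of the phenyl member, C2-O7 is further along than H3-C3, and at the transition state of the phenyl member, C2-O7 is further along than H3-O4. For the other member, at the transition state of the formyl member, H3-O4 is less advanced than C2-O7. Along the path, the transition state is central in both members.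

B: Where does each step end?

A: The reaction energy in electronic energy between the separate, relaxed molecules of the two sides at ωB97M-V/def2-TZVP//B3LYP-D3(BJ)/def2-SVP in the gas phase for the phenyl member, 16.4 kcal/mol, is higher than that for the formyl member, 15.3 kcal/mol.

B: What charges sit on the reacting atoms?

A: At the carbon that bears the group, the charge on C2 at the transition state of the formyl member, 0.20 e, is more negative than that at the transition state of the phenyl member, 0.25 e. At the departing oxygen, the charge on O7 at the transition state of the phenyl member, -0.53 e, is more negative than that at the transition state of the formyl member, -0.50 e. The two members are about the same in the charge on H3 and the charge on C3, all at the transition state. At the oxygen that takes up H3, the charge on O4 at the transition state of the phenyl member, -0.51 e, is more negative than that at the transition state of the formyl member, -0.46 e.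

B: Does the charge on O4 go along with the barrier in this pair?

A: In this pair the lower barrier in electronic energy above the reactant at its lowest located minimum at ωB97M-V/def2-TZVP//B3LYP-D3(BJ)/def2-SVP in the gas phase goes with the more negative charge on O4 at the transition state.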